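A: The forecaster could see the structures, the bonds that change, the level and the medium. It could see no number of the calculation. The reaction as drawn is `O=[N+]([O-])[CH2:7][C@H:3](C(F)(F)F)[O:6][CH:4]=[O:8]>>[OH:8][CH:4]=[O:6].O=[N+]([O-])/[CH:7]=[CH:3]\C(F)(F)F`.

B: What kind of step is that?

A: As drawn, from left to right, this step is an ester pyrolysis (syn elimination of an acid from a carboxylic or carbonic ester).

B: What stands where in the drawing?

A: C3 carries the trifluoromethyl group and O6. C7 carries the nitro group and H7. O6 joins C3 to C4, and C4 bears O8 as its carbonyl oxygen. H7-O8 forms, H7-C7 breaks and C3-O6 breaks. C7-C3 rises to a double bond, O6-C4 rises to a double bond and C4-O8 drops to a single bond. At the transition state the reacting atoms form a ring of six atoms.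

B: What did the forecaster make of the two substituents?

A: The forecaster reasoned that the nitro group on C7 would acidify H7 and would stabilize negative character on C7. It expected the proton transfer to run ahead of the cleavage of C3-O6. The forecaster thought that the trifluoromethyl group on C3 would resist early loosening of C3-O6. It expected H7-C7 to be strongly stretched at the transition state and C3-O6 to be only moderately lengthened.

B: And the height of the barrier?

A: The forecaster reasoned that the nitro group would lower the cost of breaking H7-C7 and that the conjugated alkene would be a stabilized product. It expected a reduced barrier from this, with the trifluoromethyl group working slightly against it.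

B: And the overall look of the transition state?

A: The forecaster reasoned that cleavage of C3-O6 would be partial and that H7 would stand midway to O8. It concluded that the transition state would be central.

B: Now the calculation. What kind of point is the saddle?

A: The saddle point has a single imaginary frequency of 756i cm-1, and the path runs in one stage. Of the stretching of the three forming and breaking bonds in the imaginary mode, H7-C7 makes up 59%.

B: Then start with that bond. Where does H7 stand?

A: The optimised structures have H7-C7 measuring 1.10 Å at the reactant end of the path and H7-C7 measuring 1.60 Å at the transition state. The forecast of 1.40 Å for H7-C7 proved 0.20 Å too short. On the receiving side come H7-O8 measuring 1.09 Å and H7-O8 measuring 0.97 Å at the product end of the path.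

B: And the carbon-oxygen bond that breaks?

A: Here the path shows C3-O6 measuring 1.42 Å at the reactant end of the path, then C3-O6 measuring 1.75 Å at the transition state. For this bond, the forecast of 1.95 Å for C3-O6 proved 0.20 Å too long.

B: How high is the climb?

A: One convention for the energies: unless something else is named, an energy here is a free energy (harmonic, 1 M) at M06-2X/def2-TZVP on geometries from B3LYP-D3(BJ)/def2-SVP in the gas phase and a barrier is counted from the reactant at its lowest located minimum. For the overall step, the calculation gives a 12.7 kcal/mol reaction energy in free energy (harmonic, 1 M) between the separate, relaxed molecules of the two sides at M06-2X/def2-TZVP//B3LYP-D3(BJ)/def2-SVP in the gas phase. On the geometries optimised at B3LYP-D3(BJ)/def2-SVP, the saddle point's and those of the minima on both sides, the barrier in free energy (harmonic, 1 M) above the reactant at its lowest located minimum in the gas phase comes to 46.0 kcal/mol at B3LYP-D3(BJ)/def2-SVP, 49.8 kcal/mol at B3LYP/6-31G(d), 46.6 kcal/mol at PBE0-D3(BJ)/def2-SVP, 49.7 kcal/mol at ωB97M-V/def2-TZVP and 50.5 kcal/mol at M06-2X/def2-TZVP. The blind forecast of 37.0 kcal/mol for the barrier in free energy (harmonic, 1 M) above the reactant at its lowest located minimum at M06-2X/def2-TZVP//B3LYP-D3(BJ)/def2-SVP in the gas phase proved 13.5 kcal/mol too low.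

B: What of the look of the saddle point, bond by bond?

A: A word on terms: by bond order is meant the Wiberg bond order in the IAO basis, by charge the IAO charge, at B3LYP-D3(BJ)/def2-SVP. The bond order of H7-C7 at the transition state, 0.24, is smaller than that of C3-O6, 0.53. The saddle point also shows a C7-C3 bond order of 1.27 at the transition state, an O6-C4 bond order of 1.48 and a C4-O8 bond order of 1.41.

B: How far has each of the three drawn changes come?

A: H7-C7 has covered 74% of the way to its product bond order, and C3-O6 has covered 43% of the way to its product bond order. H7-O8 has covered 70% of the way to its product bond order.

B: And across the three?

A: The three forming and breaking bonds have made 62% of their change in bond order on average, with a synchronicity of 0.85 at the transition state. The blind forecast that the transition state would be central does not hold: this is a late transition state.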